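Start with the drawing: `O=C(c1cc(C(=O)C(F)(F)F)c[n:7]c1)C(F)(F)F.C[C:3](=[O:4])[O:2][OH:6]>>O=C(c1cc(C(=O)C(F)(F)F)c[n+:7]([O-:6])c1)C(F)(F)F.C[C:3]([OH:4])=[O:2]`. As drawn, from left to right, this step is an oxidation of a pyridine at nitrogen to its N-oxide by a peracid. Partner A is `O=C(c1c[n:7]cc(C(=O)C(F)(F)F)c1)C(F)(F)F`, which bears N7, and partner B is `C[C:3](=[O:4])[O:2][OH:6]`, which bears O2, C3, O4, O6 and H6.

What sits on and next to the reacting atoms? Partner A is a six-membered ring with one nitrogen. N7 has a ring carbon bearing hydrogen on each side, and each of those carbons is joined to a ring carbon that carries a carbonyl group ending in a trifluoromethyl group. In partner B, O6 bears H6 and is joined to O2, O2 is joined to C3, and C3 carries O4 as a carbonyl oxygen and a methyl group. Two bonds form, N7-O6 and H6-O4, and two break, O6-H6 and O6-O2. In the same step, C3-O4 drops to a single bond and O2-C3 rises to a double bond.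

The drawing settles what changes and leaves open how. Do these changes run through one stage, or does an intermediate lie between the two ends? Which bond moves ahead of which? Which partner gives electrons, and what does each pay to reach the saddle point?

The path runs in one stage. The saddle point on that path shows lengths of 1.76 Å for N7-O6 and 1.50 Å for H6-O4 and 1.04 Å for O6-H6 and 1.93 Å for O6-O2 at the transition state. How do the breaking bonds compare with their starting lengths? The path sets out from O6-O2 at 1.43 Å at the reactant end of the path and O6-H6 at 1.00 Å.

A measure of progress needs bond orders, and charges are IAO charges and bond orders are Wiberg bond orders in the IAO basis, at B3LYP-D3(BJ)/def2-SVP. How far has each bond come? O6-O2 has covered 57% of the way to its product bond order at the transition state, and N7-O6 has covered 41% of the way to its product bond order. H6-O4 has covered 30% of the way to its product bond order, and O6-H6 has covered 13% of the way to its product bond order. As for the sequence, along the path O6-O2 changes before O6-H6. Where does this structure lie between the two ends? The four forming and breaking bonds have made 35% of their change in bond order on average at the transition state, and the transition state is early.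

Now the electrons: which way do they go? Partner A has given up 0.44 e of charge at the transition state, and partner B has taken up 0.44 e of charge at the transition state. Among the frontier orbitals, the gap from the HOMO of partner B to the LUMO of partner A at B3LYP-D3(BJ)/def2-SVP, 4.5 eV, is smaller than the gap from the HOMO of partner A to the LUMO of partner B at B3LYP-D3(BJ)/def2-SVP, 7.5 eV. At the nitrogen itself, the calculation has N7 with a charge of -0.23 e at the reactant end of the path and N7 with a charge of -0.01 e at the transition state.

How high is the climb to this structure? Unless something else is named, barriers are counted from the complex of the two partners and given in electronic energy, in the gas phase, at ωB97M-V/def2-TZVP//B3LYP-D3(BJ)/def2-SVP. For this step the calculation gives a 35.2 kcal/mol barrier at ωB97M-V/def2-TZVP//B3LYP-D3(BJ)/def2-SVP in the gas phase, in electronic energy, above the complex of the two partners.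

What does it cost to bend each partner into shape? The electronic distortion energy of partner B at B3LYP-D3(BJ)/def2-SVP in the gas phase, 36.9 kcal/mol, is larger than that of partner A, 1.4 kcal/mol.

Where does the step end? Its path closes with a -25.1 kcal/mol reaction energy at ωB97M-V/def2-TZVP//B3LYP-D3(BJ)/def2-SVP in the gas phase, in electronic energy, between the minima at the two ends of the path.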